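`CCO[C:1]1=[CH:8][CH:10]=[CH:3][CH2:5][S:7](=O)(=O)[CH2:2]1`

Two methylene groups, C2 and C5, flank the sulfonyl group at S7, and an ethoxy group sits on C1, right next to C2, in the reaction as drawn: `CCO[C:1]1=[CH:8][CH:10]=[CH:3][CH2:5][S:7](=O)(=O)[CH2:2]1>>CCO[C:1](/[CH:8]=[CH:10]\[CH:3]=[CH2:5])=[CH2:2].O=[S:7]=O`. As drawn, from left to right, this step is a cheletropic loss of sulfur dioxide from a 2,7-dihydrothiepine 1,1-dioxide to a hexa-1,3,5-triene whose middle double bond is cis along the chain. The reactant is a seven-membered ring of six carbons and one sulfur. S7 is bonded to C5 and C2 and holds two oxygens, each drawn with a double bond. Of the ring carbons, C1 alone bears a substituent, and it carries no hydrogen; C8, C10 and C3 each carry one hydrogen, while C2 and C5 carry two each. The product side has two molecules. One is sulfur dioxide, made up of S7 and its two oxygens, with no bond to carbon. The other is the triene, an open chain of six carbons, C2, C1, C8, C10, C3 and C5 in that sequence, with methylene ends at C2 and C5. C5-S7 breaks, and C2-S7 breaks. C5-C3 rises to a double bond, C10-C8 rises to a double bond, and C1-C2 rises to a double bond. C3-C10 drops to a single bond, and C8-C1 drops to a single bond. One set of geometries, optimised at B3LYP-D3(BJ)/def2-SVP, serves both levels; by reaction energy is meant the difference between the separate, relaxed molecules of the two sides; the comparison is of electronic energies in the gas phase. For this step the calculation gives a reaction energy of 12.9 kcal/mol at B3LYP-D3(BJ)/def2-SVP and of 17.0 kcal/mol at B3LYP-D3(BJ)/def2-TZVP: the reaction energy shifts by +4.1 kcal/mol. Within the class, over 137 counted steps, the shift has a median of +3.2 kcal/mol, eight of ten from +1.7 kcal/mol to +3.9 kcal/mol; this step, one of those counted, lies over that span. Given a further step of the class, add 3.2 kcal/mol to its reaction energy at B3LYP-D3(BJ)/def2-SVP to estimate the one at B3LYP-D3(BJ)/def2-TZVP, give or take 1.5 kcal/mol, as far as that span reaches from the median; that margin is on the change of level alone. Worked on this step, 12.9 kcal/mol plus 3.2 kcal/mol makes 16.1 kcal/mol; the value computed at B3LYP-D3(BJ)/def2-TZVP is 17.0 kcal/mol; 0.9 kcal/mol apart, inside the margin; since the margin is the span's longer side, a step beyond the end nearer the median can still lie inside it.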